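Which bonds have to be made and broken in `CCC[C:2]([C:6](C)=[CH2:3])=[N+:5]=[N-:7]>>CCC[C:2]1=[C:6](C)[CH2:3][N:7]=[N:5]1`?

As drawn, from left to right, this step is a 1,5-electrocyclisation of a vinyldiazo compound to a 3H-pyrazole.

What is the molecule on the left? It is an open-chain diazo compound. C2 carries a propyl chain, the diazo unit and the alkenyl carbon C6. N5 bears the formal positive charge and N7 the formal negative charge. C6 carries a methyl group and is double-bonded to C3, a methylene end.

What is the molecule on the right? It is a five-membered ring with two adjacent nitrogens and no formal charges.

What changes among the bonds? One bond is new: C3-N7 forms, joining the methylene end to the outer nitrogen. No bond breaks as drawn. C3-C6 drops to a single bond, and C6-C2 rises to a double bond. The carbon-nitrogen bond at C2 is drawn double on the left and single on the right.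

What sits at the new bond? On the right, C3 is a ring methylene with two hydrogens, and N7 carries no hydrogen or other group.

The comparison is of electronic energies in the gas phase; the geometries come from B3LYP-D3(BJ)/def2-SVP and stay the same at both levels; by reaction energy is meant the difference between the reactant and the product, each at its lowest located minimum.

From M06-2X/def2-TZVP to ωB97M-V/def2-TZVP this step's reaction energy goes from -12.5 kcal/mol to -16.5 kcal/mol: the reaction energy shifts by -4.0 kcal/mol.

Within the class, over 97 counted steps, the shift has a median of -3.8 kcal/mol, eight of ten from -4.5 kcal/mol to -3.5 kcal/mol; this step is among those counted and lies inside that span.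

As to a further step of the class, take 3.8 kcal/mol off the value at M06-2X/def2-TZVP, and the result estimates that step's reaction energy at ωB97M-V/def2-TZVP; 0.7 kcal/mol is the margin, that span's farthest reach from its median; such a margin covers the move from one level to the other and says nothing of the error left at the second.

This step by the rule: -12.5 kcal/mol less 3.8 kcal/mol comes to -16.3 kcal/mol, against -16.5 kcal/mol at ωB97M-V/def2-TZVP, a gap of 0.2 kcal/mol, inside the margin.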